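The forecaster had the structures, the bonds that change, the level and the medium. It had no number from the calculation. I start where it started, with the drawing.

Here is the step as drawn: `C[CH:7]([CH3:9])[S@+:4](C)[CH-:2]c1cccc(Cl)c1>>C[CH:7]=[CH2:9].C[S:4][CH2:2]c1cccc(Cl)c1`.

As drawn, from left to right, this step is an alpha',beta elimination of a free sulfonium ylide over five centres, the ylide carbon taking the beta hydrogen, giving an alkene and a sulfide.

I read the left side. S4 carries a formal positive charge. C2, bonded to it, carries a formal negative charge. C2 also bears the aryl ring, with its chlorine in the meta position. S4 holds a methyl group as well. Its third group is an isopropyl group, joined through C7. C9 is one of the two methyl carbons on C7, and H9 is bonded to C9.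

Now the right side. The alkene holds C7 and C9. The sulfide keeps S4 bonded to C2, and C2 now carries the former H9. That fixes the bookkeeping. H9-C2 forms. H9-C9 breaks. C7-S4 breaks. C9-C7 rises to a double bond.

The forecaster pictured C2 reaching over to take H9 from C9 while C7-S4 loosened. It reasoned that the ring and the chlorine would stabilise C2 and make it a less aggressive base. It expected that to push the barrier up. The forecaster reasoned that a secondary C7 should give a weak, easily stretched carbon-sulfur bond. It expected the strong driving force to pull the other way. The forecaster concluded with one figure for the barrier.

For the saddle point it expected C7-S4 to be stretched substantially but short of severed. It expected H9-C9 to lengthen only moderately. The forecaster reasoned that C7-S4 would be breaking with the transfer of H9 still incomplete. It concluded that the transition state would be central.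

Now I turn to the calculation. How high is the climb? Energies are given in electronic energy at ωB97M-V/def2-TZVP//B3LYP-D3(BJ)/def2-SVP in the gas phase and a barrier is counted from the minimum at the reactant end of the path, unless something else is named. The calculation finds a barrier of 22.6 kcal/mol in electronic energy above the minimum at the reactant end of the path at ωB97M-V/def2-TZVP//B3LYP-D3(BJ)/def2-SVP in the gas phase. The blind forecast of 25.0 kcal/mol for the barrier in electronic energy above the minimum at the reactant end of the path at ωB97M-V/def2-TZVP//B3LYP-D3(BJ)/def2-SVP in the gas phase proved 2.4 kcal/mol too high. For the step as a whole I note a -23.3 kcal/mol reaction energy in electronic energy between the minima at the two ends of the path at ωB97M-V/def2-TZVP//B3LYP-D3(BJ)/def2-SVP in the gas phase.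

What does the saddle point look like? It has a single imaginary frequency of 521i cm-1. I look at the motion in that mode. H9-C2 makes up 71% of the stretching of the three forming and breaking bonds in the imaginary mode. C7-S4 makes up 4% of the stretching of the three forming and breaking bonds in the imaginary mode.

I take the bonds one at a time. The carbon-hydrogen bond goes from H9-C9 measuring 1.10 Å at the reactant end of the path to H9-C9 measuring 1.24 Å at the transition state. The forecast of 1.35 Å for H9-C9 proved 0.11 Å too long.

The sulfur bond comes next. The path takes it from C7-S4 measuring 1.91 Å at the reactant end of the path to C7-S4 measuring 2.48 Å at the transition state. The forecast of 2.35 Å for C7-S4 proved 0.13 Å too short, which counts as a hit.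

That leaves the new bond to hydrogen. The optimised structures have H9-C2 measuring 1.64 Å and then H9-C2 measuring 1.10 Å at the product end of the path. H9-C9 at the transition state, 1.24 Å, is shorter than H9-C2, 1.64 Å.

How far have the bonds come? Charges are IAO charges and bond orders are Wiberg bond orders in the IAO basis, at B3LYP-D3(BJ)/def2-SVP. The two breaking bonds stand at H9-C9 with a bond order of 0.65 at the transition state and C7-S4 with a bond order of 0.34. The other two stand at H9-C2 with a bond order of 0.28 and C9-C7 with a bond order of 1.28. On the sulfur I read 0.72 e on S4 at the reactant end of the path and then 0.38 e on S4 at the transition state. On the ylide carbon I read -0.58 e on C2 at the reactant end of the path and then -0.42 e on C2 at the transition state.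

I put each bond on its own scale. H9-C2 has made 29% of its change in bond order. H9-C9 has made 31% of its change in bond order. C7-S4 has made 55% of its change in bond order. The path has a single stage. The three forming and breaking bonds have made 38% of their change in bond order on average at the transition state. The blind forecast that the transition state would be central does not hold: the saddle point is early.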